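`O=[S:5]1(=O)[CH2:1][CH:10]=[CH:4][C:6](c2ccc(C(F)(F)F)cc2)=[CH:2][CH2:7]1`

Notes for later. Sulfur S5 sits in a seven-membered ring and carries two oxygens. Its neighbours in the ring are the methylene carbons C1 and C7. C1 is joined to C10 and C7 to C2. C10 is double-bonded to C4, and C2 is double-bonded to C6. C6 stands between C4 and C2 and carries an aryl ring with a trifluoromethyl group on it. The step as drawn: `O=[S:5]1(=O)[CH2:1][CH:10]=[CH:4][C:6](c2ccc(C(F)(F)F)cc2)=[CH:2][CH2:7]1>>O=[S:5]=O.FC(F)(F)c1ccc(/[C:6](=[CH:4]/[CH:10]=[CH2:1])[CH:2]=[CH2:7])cc1`

As drawn, from left to right, this step is a cheletropic loss of sulfur dioxide from a 2,7-dihydrothiepine 1,1-dioxide to a hexa-1,3,5-triene whose middle double bond is cis along the chain.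

From the drawing alone, C1-S5 and C7-S5 break, and the sulfur leaves with its two oxygens. C1-C10, C4-C6 and C2-C7 each rise to a double bond. C10-C4 and C6-C2 each drop to a single bond.

The saddle point and the minima on both sides were optimised at B3LYP-D3(BJ)/def2-SVP, and every other level here is a single point on those geometries. Open questions: how high is the barrier at each level, what reaction energy does each level give, and how far does each single-point barrier stand from the number at the geometry's own level?

Convention for these notes: barriers are counted from the reactant at its lowest located minimum; unless something else is named they are given in electronic energy, in the gas phase, at B3LYP-D3(BJ)/def2-SVP. Losing the sulfur dioxide from the ring takes a 23.0 kcal/mol barrier in electronic energy above the reactant at its lowest located minimum at B3LYP-D3(BJ)/def2-SVP in the gas phase.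

Now the single points on the same structures. The first of them assigns the step a 33.4 kcal/mol barrier in electronic energy above the reactant at its lowest located minimum at M06-2X/6-311+G(d,p)//B3LYP-D3(BJ)/def2-SVP in the gas phase. Keeping that functional and changing the basis set gives a 36.8 kcal/mol barrier in electronic energy above the reactant at its lowest located minimum at M06-2X/def2-TZVP//B3LYP-D3(BJ)/def2-SVP in the gas phase. The remaining level gives a 39.7 kcal/mol barrier in electronic energy above the reactant at its lowest located minimum at ωB97M-V/def2-TZVP//B3LYP-D3(BJ)/def2-SVP in the gas phase.

Next, the two ends of the step, with sulfur dioxide and the triene as separate molecules. The geometry's own level has a reaction energy in electronic energy between the separate, relaxed molecules of the two sides at B3LYP-D3(BJ)/def2-SVP in the gas phase that comes to 13.2 kcal/mol. Then comes a reaction energy in electronic energy between the separate, relaxed molecules of the two sides at M06-2X/6-311+G(d,p)//B3LYP-D3(BJ)/def2-SVP in the gas phase that comes to 18.4 kcal/mol. The next entry in my notes is a reaction energy in electronic energy between the separate, relaxed molecules of the two sides at M06-2X/def2-TZVP//B3LYP-D3(BJ)/def2-SVP in the gas phase that comes to 21.1 kcal/mol. The remaining one is a reaction energy in electronic energy between the separate, relaxed molecules of the two sides at ωB97M-V/def2-TZVP//B3LYP-D3(BJ)/def2-SVP in the gas phase that comes to 21.2 kcal/mol.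

Back to the barrier, level by level, in the same order. For the first single point, going from B3LYP-D3(BJ)/def2-SVP to M06-2X/6-311+G(d,p)//B3LYP-D3(BJ)/def2-SVP, in electronic energy in the gas phase, raises the barrier, counted from the reactant at its lowest located minimum, by 10.4 kcal/mol. For the second, going from B3LYP-D3(BJ)/def2-SVP to M06-2X/def2-TZVP//B3LYP-D3(BJ)/def2-SVP, in electronic energy in the gas phase, raises the barrier, counted from the reactant at its lowest located minimum, by 13.8 kcal/mol. For the third, going from B3LYP-D3(BJ)/def2-SVP to ωB97M-V/def2-TZVP//B3LYP-D3(BJ)/def2-SVP, in electronic energy in the gas phase, raises the barrier, counted from the reactant at its lowest located minimum, by 16.7 kcal/mol.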